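The forecaster had the drawn structures, the bonds that change, the level and the medium before it, and it had no number of the calculation. The reaction as drawn is `CC/[CH:6]=[NH+:5]\[CH-:1]C.C[CH2:7]C>>CC[CH2:6][NH:5][CH:1](C)[CH:7](C)C`. Partner A is `C[CH-:1]/[NH+:5]=[CH:6]\CC`, which bears C1, N5 and C6, and partner B is `C[CH2:7]C`, which bears C7 and H7. In partner A, C1 carries a formal negative charge and a methyl group, N5 carries a formal positive charge, and C6 carries an ethyl group and a double bond to N5. In partner B, C7 is the middle carbon of the chain and bears H7. Two bonds form, C1-C7 and C6-H7, and one breaks, C7-H7, while C6-N5 drops to a single bond.

The forecaster reasoned that H7 would leave C7 and pass to C6 as a hydride-like species, and that C1 would close on C7 in the same motion. It reasoned that the carbon-hydrogen bond of partner B would be strong and unpolarized, with no neighbouring group to soften the step. The forecaster argued that partner B would have to distort substantially, and that partner A would have to give up much of its delocalization. It expected these costs to set the height of the barrier. The forecaster pictured H7 roughly midway between C7 and C6 at the transition state. It expected the breaking bond C7-H7 to be the longer of the two bonds to H7. The forecaster reasoned that the large reorganization would keep the transition state near the middle of the path.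

At the saddle point the reacting atoms C1, N5, C6, H7 and C7 form a ring of five atoms. The calculation locates this point with a single imaginary frequency of 1066i cm-1, and the path has a single stage. The bond that H7 leaves comes first, with a C7-H7 distance of 1.10 Å at the reactant end of the path and a C7-H7 distance of 1.52 Å at the transition state. The forecast of 1.42 Å for C7-H7 was 0.10 Å too short, which counts as a hit. On the receiving side the path ends with a C6-H7 distance of 1.11 Å at the product end of the path, and the saddle point has a C6-H7 distance of 1.30 Å at the transition state. The forecast of 1.35 Å for C6-H7 was 0.05 Å too long, which counts as a hit. The forming bond C1-C7 shows a C1-C7 distance of 2.73 Å, against a C1-C7 distance of 1.56 Å at the product end of the path.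

Bonding comes next. Charges are IAO charges and bond orders are Wiberg bond orders in the IAO basis, at B3LYP-D3(BJ)/def2-SVP. The optimised structure has a C6-H7 bond order of 0.56 at the transition state, a C7-H7 bond order of 0.39 and a C1-C7 bond order of 0.31. The two bonds to N5 stand at a C1-N5 bond order of 1.36 and a C6-N5 bond order of 1.10. Along the path C6-H7 and C7-H7 change together, and of the stretching of the three forming and breaking bonds in the imaginary mode, C1-C7 makes up 0%. C6-H7 has covered 60% of the way to its product bond order at the transition state, and C7-H7 has covered 59% of the way to its product bond order. C1-C7 has covered 32% of the way to its product bond order. On average the three forming and breaking bonds stand at 50% of their change in bond order, with a synchronicity of 0.82 at the transition state. The blind forecast that the transition state would be central holds: the saddle point is central.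

Which way does charge move between the partners? Partner A has given up 0.14 e of charge at the transition state, and partner B has taken up 0.14 e of charge at the transition state. This net flow runs against the forecaster's guess of a hydride-like transfer from partner B to partner A. The frontier orbitals stand beside these figures: the gap from the HOMO of partner A to the LUMO of partner B at B3LYP-D3(BJ)/def2-SVP, 5.5 eV, is smaller than the gap from the HOMO of partner B to the LUMO of partner A at B3LYP-D3(BJ)/def2-SVP, 9.3 eV.

Now the energies. The level is M06-2X/def2-TZVP//B3LYP-D3(BJ)/def2-SVP in the gas phase and the energies are given in electronic energy, unless something else is named; a barrier is counted from the complex of the two partners. Deforming the partners into their saddle-point geometries is one cost: the electronic distortion energy of partner A at B3LYP-D3(BJ)/def2-SVP in the gas phase, 23.1 kcal/mol, is smaller than that of partner B, 41.8 kcal/mol. Against that cost stands an electronic interaction energy of -33.3 kcal/mol between the two distorted partners at the transition state at B3LYP-D3(BJ)/def2-SVP in the gas phase. The 23.1 kcal/mol of electronic energy to distort partner A, the 41.8 kcal/mol of electronic energy to distort partner B and the electronic interaction energy of -33.3 kcal/mol between them add up to the barrier of 31.6 kcal/mol in electronic energy above the separated molecules at B3LYP-D3(BJ)/def2-SVP in the gas phase. The step as a whole comes with a reaction energy of -45.5 kcal/mol in electronic energy between the minima at the two ends of the path at M06-2X/def2-TZVP//B3LYP-D3(BJ)/def2-SVP in the gas phase. For the climb itself, the calculation gives a barrier in electronic energy above the complex of the two partners at M06-2X/def2-TZVP//B3LYP-D3(BJ)/def2-SVP in the gas phase that comes to 40.1 kcal/mol. The blind forecast of 38.0 kcal/mol for the barrier in electronic energy above the complex of the two partners at M06-2X/def2-TZVP//B3LYP-D3(BJ)/def2-SVP in the gas phase was 2.1 kcal/mol too low.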